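The step starts from two molecules and ends in one: `CO/[CH:3]=[CH:1]/[CH:4]=[CH2:8].C[C:7](C=O)=[CH2:5]>>CO[C@H:3]1[CH:1]=[CH:4][CH2:8][C@@:7](C)(C=O)[CH2:5]1`. In the four-carbon chain, C3 carries a methoxy group, C8 at the other end is a methylene end, and C1 and C4 lie between them. In the partner, C7 carries a methyl group and a formyl group, and C5 is a methylene end. The methoxy-bearing carbon thus meets a methylene end, and the other methylene end meets the carbon with two substituents. As drawn, from left to right, this step is a Diels-Alder reaction. C8-C7 and C3-C5 form, C4-C1 rises to a double bond, and C8-C4, C1-C3 and C7-C5 drop to single bonds. As drawn, the product ring has six atoms: C3, C1, C4, C8, C7 and C5. The transition state taken up here is endo, with the formyl group s-cis to the C7-C5 double bond.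

What does "the barrier" of this one saddle point amount to? How high is it in bare electronic energy, where does it stand when other kinds of energy take its place, and how far does it move between levels of theory on the same structures?

Energies are given in electronic energy at ωB97M-V/def2-TZVP//B3LYP-D3(BJ)/def2-SVP in the gas phase and a barrier is counted from the separated molecules, unless something else is named. The calculation finds a barrier of 21.5 kcal/mol in electronic energy above the separated molecules at ωB97M-V/def2-TZVP//B3LYP-D3(BJ)/def2-SVP in the gas phase. The next kind of energy in the series brings a barrier of 23.1 kcal/mol in electronic energy with zero-point energy above the separated molecules at ωB97M-V/def2-TZVP//B3LYP-D3(BJ)/def2-SVP in the gas phase. On the level that supplied the structures, the same comparison has a simple form: the barrier, counted from the separated molecules, rises by 1.6 kcal/mol when electronic energy with zero-point energy takes the place of electronic energy at B3LYP-D3(BJ)/def2-SVP in the gas phase.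

The enthalpy of activation is the difference in enthalpy between the transition state and the separated reactants. For this step the saddle point stands at a barrier of 22.2 kcal/mol in enthalpy above the separated molecules at ωB97M-V/def2-TZVP//B3LYP-D3(BJ)/def2-SVP in the gas phase. The barrier, counted from the separated molecules, moves by 0.7 kcal/mol when enthalpy takes the place of electronic energy at B3LYP-D3(BJ)/def2-SVP in the gas phase: the two values count as about the same.

Free energy comes next, and it opens with a barrier of 36.7 kcal/mol in free energy (harmonic, 1 atm) above the separated molecules at ωB97M-V/def2-TZVP//B3LYP-D3(BJ)/def2-SVP in the gas phase. The barrier, counted from the separated molecules, rises by 15.2 kcal/mol when free energy (harmonic, 1 atm) takes the place of electronic energy at B3LYP-D3(BJ)/def2-SVP in the gas phase. The treatment of low modes enters with a barrier of 37.1 kcal/mol in free energy (low modes after Grimme, 1 atm) above the separated molecules at ωB97M-V/def2-TZVP//B3LYP-D3(BJ)/def2-SVP in the gas phase. The standard state is the last item in the series, and here the step shows a barrier of 34.8 kcal/mol in free energy (harmonic, 1 M) above the separated molecules at ωB97M-V/def2-TZVP//B3LYP-D3(BJ)/def2-SVP in the gas phase. With both choices made at once, the step shows a barrier of 35.2 kcal/mol in free energy (low modes after Grimme, 1 M) above the separated molecules at ωB97M-V/def2-TZVP//B3LYP-D3(BJ)/def2-SVP in the gas phase.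

How does the electronic barrier respond when the structures stay in place and only the level of theory is exchanged? Keeping the structures of the saddle point and of the minima on both sides as B3LYP-D3(BJ)/def2-SVP gave them, the barrier in electronic energy above the separated molecules in the gas phase is 15.1 kcal/mol at B3LYP-D3(BJ)/def2-SVP, 20.6 kcal/mol at M06-2X/def2-TZVP, 12.9 kcal/mol at PBE0-D3(BJ)/def2-SVP and 21.5 kcal/mol at ωB97M-V/def2-TZVP. Two of these values can also be set against the level of the geometry. With B3LYP-D3(BJ)/def2-SVP as the reference, M06-2X/def2-TZVP//B3LYP-D3(BJ)/def2-SVP gives a barrier, counted from the separated molecules, that is 5.5 kcal/mol higher, in electronic energy in the gas phase. With B3LYP-D3(BJ)/def2-SVP as the reference, PBE0-D3(BJ)/def2-SVP//B3LYP-D3(BJ)/def2-SVP gives a barrier, counted from the separated molecules, that is 2.2 kcal/mol lower, in electronic energy in the gas phase.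

Where does the step lead? Its path ends at the ring `CO[C@H]1C=CC[C@@](C)(C=O)C1`. The step shows a reaction energy that comes to -29.5 kcal/mol in electronic energy between the minima at the two ends of the path at B3LYP-D3(BJ)/def2-SVP in the gas phase. It shows a reaction energy that comes to -34.4 kcal/mol in electronic energy between the minima at the two ends of the path at ωB97M-V/def2-TZVP//B3LYP-D3(BJ)/def2-SVP in the gas phase.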